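Bonds to account for in `c1coc([C:8]([CH2:4][O:9][CH:5]=[CH2:1])=[CH2:6])n1>>c1coc([C:8](=[CH2:4])[CH2:6][CH2:1][CH:5]=[O:9])n1`: C1-C6 has to be made and O9-C4 has to be broken. The step drawn here, read from left to right, is a Claisen-type [3,3]-sigmatropic rearrangement of an allyl vinyl or allyl aryl ether, sulfide or amine. Left side first: `[CH2:1]=[CH:5][O:9][CH2:4][C:8](=[CH2:6])c1ncco1` is an ether. O9 is bonded to C5, which is double-bonded to C1, and also to the methylene carbon C4, which is bonded to C8. C8 is double-bonded to the methylene carbon C6. The atoms C1, C5, O9, C4, C8 and C6 make a chain of six, so the new bond joins its two end atoms and the bond to break lies at its middle. C5 carries one hydrogen, and C1 is a methylene end. C8 also bears a five-membered oxazole ring, joined through the ring carbon between ring oxygen and ring nitrogen. The right side, `[CH2:4]=[C:8]([CH2:6][CH2:1][CH:5]=[O:9])c1ncco1`, is an aldehyde. C5-O9 rises to a double bond and C1-C5 drops to a single bond. C4-C8 rises to a double bond and C8-C6 drops to a single bond. C6 and C1 now form a two-carbon link between C8 and the aldehyde carbon C5. One level serves throughout, B3LYP-D3(BJ)/def2-SVP, and the energies are electronic; each barrier stands above the reactant at its lowest located minimum; the geometries are those optimised in the gas phase, and a solvent model enters by single-point energies on them. The barrier of this step is 27.7 kcal/mol in the gas phase, 26.9 kcal/mol in a conductor-like polarizable continuum model of toluene: a change of -0.8 kcal/mol. Among the steps counted for the class, 2,229 in all, the median shift of the barrier is -0.6 kcal/mol; eight of ten lie between -1.1 kcal/mol and -0.1 kcal/mol; this step belongs to those counted and lies within that span. As for a further step of this class, take 0.6 kcal/mol off its barrier in the gas phase to estimate the one in the conductor-like model of toluene, in most cases within 0.5 kcal/mol, the farthest that the span runs from its median; the margin is on the shift alone, not on how true the continuum model is; more than half of the median shift is margin here (0.5 kcal/mol of 0.6 kcal/mol): the direction carries to a further step, the size much less so. On the present step 27.7 kcal/mol less 0.6 kcal/mol comes out at 27.1 kcal/mol, beside 26.9 kcal/mol computed in the conductor-like model of toluene, a distance of 0.2 kcal/mol, inside the margin; with nothing taken off the gap would be 0.8 kcal/mol.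

How often such an estimate holds was counted on some computed cases of the class; for further cases it may hold less often.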